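`C[N+:1](=[CH2:4])[CH-:2]/[CH:6]=[C:10](/C(F)(F)F)[CH3:9]`

In the reactant, N1 carries a methyl group, the methylene end C4 through a double bond, and C2. N1 bears the formal positive charge and C2 the formal negative charge. C2 is bonded to C6, and C6 is joined to C10 by a double bond. C10 bears the trifluoromethyl group and the methyl carbon C9, which holds H9. Written out, the step is `C[N+:1](=[CH2:4])[CH-:2]/[CH:6]=[C:10](/C(F)(F)F)[CH3:9]>>C[N:1]([CH3:4])/[CH:2]=[CH:6]\[C:10](C(F)(F)F)=[CH2:9]`. The step drawn here, read from left to right, is a [1,6] shift of hydrogen from a methyl group, cis to the dipole on the far carbon of the vinyl group, to the methylene end of a vinyl azomethine ylide, giving an N-methyl-1-aminodiene.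

Comparing the two structures, H9-C4 forms and H9-C9 breaks. C9-C10 rises to a double bond, and so does C6-C2. C10-C6 drops to a single bond, and N1-C4 does the same. How high is the saddle point between these two structures? What height does each kind of energy assign to it? From which minimum is that height counted?

Energies are given in electronic energy at ωB97M-V/def2-TZVP//B3LYP-D3(BJ)/def2-SVP in the gas phase and a barrier is counted from the reactant at its lowest located minimum, unless something else is named. The calculation finds a barrier that comes to 8.8 kcal/mol above the reactant at its lowest located minimum, in electronic energy at ωB97M-V/def2-TZVP//B3LYP-D3(BJ)/def2-SVP in the gas phase. Zero-point energy is the first term to enter, and the computed climb stands as a barrier that comes to 6.9 kcal/mol above the reactant at its lowest located minimum, in electronic energy with zero-point energy at ωB97M-V/def2-TZVP//B3LYP-D3(BJ)/def2-SVP in the gas phase. The barrier, counted from the reactant at its lowest located minimum, falls by 1.9 kcal/mol when electronic energy with zero-point energy takes the place of electronic energy at B3LYP-D3(BJ)/def2-SVP in the gas phase. Enthalpy comes next, with a barrier that comes to 6.0 kcal/mol above the reactant at its lowest located minimum, in enthalpy at ωB97M-V/def2-TZVP//B3LYP-D3(BJ)/def2-SVP in the gas phase. The barrier, counted from the reactant at its lowest located minimum, falls by 2.8 kcal/mol when enthalpy takes the place of electronic energy at B3LYP-D3(BJ)/def2-SVP in the gas phase. The harmonic treatment of free energy yields a barrier that comes to 8.3 kcal/mol above the reactant at its lowest located minimum, in free energy (harmonic, 1 atm) at ωB97M-V/def2-TZVP//B3LYP-D3(BJ)/def2-SVP in the gas phase. The treatment of the low modes is the next term to change, and with it the step has a barrier that comes to 8.0 kcal/mol above the reactant at its lowest located minimum, in free energy (low modes after Grimme, 1 atm) at ωB97M-V/def2-TZVP//B3LYP-D3(BJ)/def2-SVP in the gas phase.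

The standard state of a free energy fixes the reference concentration of each dissolved species, or the pressure of each gas, to which the value refers. With the other standard state, the harmonic treatment yields a barrier that comes to 8.3 kcal/mol above the reactant at its lowest located minimum, in free energy (harmonic, 1 M) at ωB97M-V/def2-TZVP//B3LYP-D3(BJ)/def2-SVP in the gas phase. The treatment of the low modes then gives a barrier that comes to 8.0 kcal/mol above the reactant at its lowest located minimum, in free energy (low modes after Grimme, 1 M) at ωB97M-V/def2-TZVP//B3LYP-D3(BJ)/def2-SVP in the gas phase.

The step involves one molecule, so the question of two partners does not arise. The barriers so far share one zero, named in each of them. The minimum at the reactant end of the path is a starting point of its own, and from it the calculation arrives at a barrier that comes to 7.0 kcal/mol above the minimum at the reactant end of the path, in electronic energy at ωB97M-V/def2-TZVP//B3LYP-D3(BJ)/def2-SVP in the gas phase.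

What remains is where the step leads. The step has a reaction energy that comes to -23.4 kcal/mol between the minima at the two ends of the path, in electronic energy at ωB97M-V/def2-TZVP//B3LYP-D3(BJ)/def2-SVP in the gas phase. The step also has a reaction energy that comes to -20.1 kcal/mol between the minima at the two ends of the path, in electronic energy at B3LYP-D3(BJ)/def2-SVP in the gas phase.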